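The reactant `C/[N:9]=[CH:7]\[C:8](=O)[OH:2]` carries a methyl group on the imine nitrogen N9, and the imine carbon C7 is joined directly to the carboxyl carbon C8. C8 bears a carbonyl oxygen and the hydroxyl oxygen O2. In the product `C[N:9]([OH:2])[CH:7]=[C:8]=O` the hydroxyl group sits on N9, and C7 and C8 are part of a cumulated carbon-carbon-oxygen unit. Read as drawn, the step moves the hydroxyl group from carbon to nitrogen. C8-O2 breaks and O2-N9 forms. C7-N9 drops to a single bond, and C8-C7 rises to a double bond. The four reacting atoms C8, O2, N9 and C7 close a ring of four atoms at the transition state.

What would one anticipate from these structures alone? The forecaster reasoned that an acid and an imine are traded for a ketene and a nitrogen-oxygen single bond, and it reasoned that this arrangement should be the less stable one. The forecaster argued that orbital alignment in a four-centre migration should be poor, so a very high barrier was expected. With the product thought to lie above the reactant, the transition state was expected to be late. The forecaster pictured the carbon-oxygen bond as largely gone there and the nitrogen-oxygen bond as only partly made, so the breaking bond was expected to change before the forming one. A single stage was expected for the whole migration.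

Two conventions are needed for following the path. For the energies, what follows is electronic energy at B3LYP-D3(BJ)/def2-SVP in the gas phase wherever nothing else is named, with each barrier counted from the minimum at the reactant end of the path. For the bonds, by bond order is meant the Wiberg bond order in the IAO basis.

The place to look is the oxygen O2, with its distance to the carbon it leaves and to the nitrogen it will join. In the opening part of the path, at 24% of the stretch of the path in which the bonds change the electronic energy at B3LYP-D3(BJ)/def2-SVP in the gas phase is 48.2 kcal/mol above the minimum at the reactant end of the path, with O2-N9 at 2.29 Å (bond order 0.04), C8-O2 at 1.57 Å (0.83). The next thing to ask is where the summit stands and how high it is. On its location, the transition state lies at 61% of the stretch of the path in which the bonds change. The calculation finds there a barrier of 87.2 kcal/mol in electronic energy above the minimum at the reactant end of the path at B3LYP-D3(BJ)/def2-SVP in the gas phase. A single-point evaluation on the same geometries yields a barrier of 90.8 kcal/mol in electronic energy above the minimum at the reactant end of the path at ωB97M-V/def2-TZVP//B3LYP-D3(BJ)/def2-SVP in the gas phase. Concerning the height, the blind forecast of 55.0 kcal/mol for the barrier in electronic energy above the minimum at the reactant end of the path at B3LYP-D3(BJ)/def2-SVP in the gas phase came out 32.2 kcal/mol too low. The blind forecast that the transition state would be late does not hold: judged by how far the bond changes have come, the transition state is central.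

Beyond the summit the same two distances around O2 remain the quantities to watch, now at the product end of the path. There, at 99% of the stretch of the path in which the bonds change the electronic energy at B3LYP-D3(BJ)/def2-SVP in the gas phase is 63.1 kcal/mol above the minimum at the reactant end of the path, with O2-N9 at 1.49 Å (bond order 0.93), C8-O2 at 2.18 Å (0.10).

Two questions about the course of the bond changes remain. How are the two bonds to O2 placed relative to each other on the path? The computed midpoints are these: C8-O2 reaches half of its change at 54% of the stretch of the path in which the bonds change, and O2-N9 reaches half of its change at 60% of that stretch. As to the sequence, the blind forecast that C8-O2 would change before O2-N9 along the path has the numbers leaning in its favour: they put C8-O2 ahead, though not by enough on every measure for a firm call. With regard to the number of stages, the forecast that the path would run in one stage holds: along the path the bonds change in one stage.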